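In `Brc1ccc[n:9]c1`, the reacting atom N9 is a ring nitrogen bonded to two ring carbons, each of which carries a hydrogen, and bromine sits on a ring carbon one atom removed from N9. In `Clc1ccc([C:6](=[O:3])[O:5][OH:1])cc1`, the peroxy chain runs from C6 through O5 and O1 to H1; C6 also carries O3 as its carbonyl oxygen and stands on a benzene ring with chlorine para to it. The products are `Brc1ccc[n+:9]([O-:1])c1` and `Clc1ccc([C:6]([OH:3])=[O:5])cc1`. As drawn, from left to right, this step is an oxidation of a pyridine at nitrogen to its N-oxide by a peracid. O1 passes from O5 to N9: the O1-O5 bond breaks and the new bond N9-O1 forms. H1 passes from O1 to O3: the O1-H1 bond breaks and the new bond H1-O3 forms. At C6, the C6-O3 bond drops to a single bond and the O5-C6 bond rises to a double bond, which makes O3 the hydroxyl oxygen of the carboxylic acid and O5 its carbonyl oxygen. O1 starts with two neighbours, O5 and H1, and ends with one, N9. N9 ends with three neighbours, the two ring carbons and O1, and bears a formal positive charge, while O1 bears a formal negative charge. Of the atoms that change their bonds, N9 comes from the pyridine and all the others from the peracid. Each barrier stands above the separated molecules; every structure stays as optimised in the gas phase; a solvent model changes the energy alone; the barriers told here are electronic energies, all at B3LYP-D3(BJ)/def2-SVP. This step's barrier stands at 12.1 kcal/mol in the gas phase and at 7.1 kcal/mol in a conductor-like polarizable continuum model of acetonitrile: a change of -5.0 kcal/mol. Across the 56 steps counted in this class, the shifts centre on a median of -4.6 kcal/mol, with eight of ten inside -5.3 kcal/mol to -3.6 kcal/mol; this step belongs to those counted and lies within that span. For a further step that belongs to this class, the estimate of the barrier in the conductor-like model of acetonitrile is the value in the gas phase less 4.6 kcal/mol; the margin on that is 1.0 kcal/mol, the span's greatest distance from the median; the margin speaks of the shift alone and leaves open whether the continuum model is right. For the step at hand, 12.1 kcal/mol less 4.6 kcal/mol gives 7.5 kcal/mol, beside 7.1 kcal/mol computed in the conductor-like model of acetonitrile, and that leaves 0.4 kcal/mol, inside the margin; had nothing been taken off, 5.0 kcal/mol would lie between the two.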